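`Cc1cccc([C:5]#[N+:9][S-:8])c1.CS[C:3]#[CH:7]`

Let us start with what is on the board. In both reactions `Cc1cccc([C:5]#[N+:9][S-:8])c1` meets a terminal alkyne, and the drawn product carries a ring of five atoms closed by two new bonds. C5, the carbon that bears the aryl ring, forms a bond to C7, the terminal alkyne carbon, and S8 forms a bond to C3. C3 is the atom we vary: it bears the methylthio group in `[CH:7]#[C:3]SC` and the methyl group in `C#CC`. The varied group therefore sits directly on an atom that gains a bond, and nothing else differs between the two reactions.

What should such a change do? The forecaster reasoned that the lone pair on the sulfur of the methylthio group would conjugate with the triple bond. It reasoned that this would leave C7 electron-rich and C3 comparatively electron-poor. The forecaster expected the empty orbital of that alkyne to lie lower as well. The forecaster thought a methyl group would activate the alkyne only weakly. Both effects of the methylthio group should favour S8 attacking C3 and C5 pairing with C7. The forecaster concluded that the methylthio member would have the lower barrier and guessed how wide the gap would be.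

What follows is electronic energy at ωB97M-V/def2-TZVP on geometries from B3LYP-D3(BJ)/def2-SVP in the gas phase wherever nothing else is named, with each barrier counted from the separated molecules. Turning to the direction of the effect, the blind forecast that the methylthio member would have the lower barrier holds: the barrier in electronic energy above the separated molecules at ωB97M-V/def2-TZVP//B3LYP-D3(BJ)/def2-SVP in the gas phase for the methyl member, 12.3 kcal/mol, is higher than that for the methylthio member, 10.0 kcal/mol. The blind forecast of 2.0 kcal/mol for the gap by which the methylthio member would lie below the other, both barriers taken in electronic energy above the separated molecules at ωB97M-V/def2-TZVP//B3LYP-D3(BJ)/def2-SVP in the gas phase, came out 0.3 kcal/mol too small, which counts as a hit. For the pair on our board, the barrier in electronic energy above the separated molecules at ωB97M-V/def2-TZVP//B3LYP-D3(BJ)/def2-SVP in the gas phase of the methylthio member lies 2.3 kcal/mol below that of the methyl member. Beside those two barriers we can write a second pair: the barrier in electronic energy above the separated molecules at B3LYP-D3(BJ)/def2-SVP in the gas phase for the methylthio member, 5.5 kcal/mol, is lower than that for the methyl member, 8.1 kcal/mol.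

Now we look at the two transition states, and we should fix our terms. By bond order is meant the Wiberg bond order in the IAO basis, by charge the IAO charge, at B3LYP-D3(BJ)/def2-SVP. Starting with the position along the path, the transition state is early in both members. Then we ask about the two forming bonds, C5-C7 and S8-C3, in both members, along with the carbons at the far end of the change. The two members are about the same in the mean share of their change in bond order that the two forming bonds have made, the charge on C5, the charge on C7 and the synchronicity, all at the transition state. We leave that finding as it stands and turn to what differs.

Where does each step end? The reaction energy in electronic energy between the separate, relaxed molecules of the two sides at ωB97M-V/def2-TZVP//B3LYP-D3(BJ)/def2-SVP in the gas phase for the methylthio member, -86.2 kcal/mol, is lower than that for the methyl member, -84.8 kcal/mol.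

That brings us back to the atoms of S8-C3. We begin with the carbon that bears the varied group: the charge on C3 at the transition state of the methyl member, 0.01 e, is more positive than that at the transition state of the methylthio member, -0.19 e. At the other end of that forming bond, the charge on S8 at the transition state of the methylthio member, 0.04 e, is more positive than that at the transition state of the methyl member, 0.00 e.

Does the charge on S8 go along with the barrier in this pair?

In this pair the lower barrier in electronic energy above the separated molecules at ωB97M-V/def2-TZVP//B3LYP-D3(BJ)/def2-SVP in the gas phase goes with the more positive charge on S8 at the transition state.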